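The problem concerns the rearrangement `C/[CH:7]=[CH:6]/O[N:2](C)[C:3](N)=O>>C[CH:7]([C:3](N)=O)[CH:6]1O[N:2]1C`, in which the reactant `C/[CH:7]=[CH:6]/O[N:2](C)[C:3](N)=O` gives the single product `C[CH:7]([C:3](N)=O)[CH:6]1O[N:2]1C`. How high is the barrier above the reactant, and which of N2-C6 and N2-C3 is further along at the transition state? The saddle point and the energies are the RGD1 data set's: electronic energies at B3LYP-D3/TZVP in the gas phase, each side as the set optimised it. The set assigned the saddle point to this reaction with a trained classifier and reports no path followed from it at a DFT level. Bond orders (Wiberg, IAO basis) and IAO charges are ours, at B3LYP-D3(BJ)/def2-SVP on the set's geometries.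

The structures fix the bookkeeping. In the reactant, N2 carries a methyl group, the carbonyl carbon C3 and the oxygen that is bonded to C6. In the product, C3 is attached to C7, and N2, C6 and that oxygen make up a three-membered ring. Thus C3-C7 forms, N2-C6 forms and N2-C3 breaks, while C6-C7 drops to a single bond. The reacting atoms form a ring of four at the saddle point.

The forecaster reasoned that C7 would reach for the carbonyl carbon C3. It reasoned that the amino group on C3 would make N2-C3 reluctant to break and would add to the cost of the step. The small ring of the product should also be paid for in part at the saddle point, so a high barrier was expected. N2-C3 was expected to be substantially but incompletely broken. N2-C6 was expected to be rather long, since the forecaster pictured the ring closure as coming late.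

For the energy, the calculation gives a 74.2 kcal/mol barrier above the reactant. The blind forecast of 34.0 kcal/mol for the barrier lies 40.2 kcal/mol under the calculated value. The two sides are separated by a reaction energy of 8.5 kcal/mol, and the way back has a 65.7 kcal/mol reverse barrier above the product.

The geometry of the saddle point shows lengths of 2.13 Å for C3-C7 and 1.63 Å for N2-C6 and 1.60 Å for N2-C3 at the transition state. On the closing ring bond, the forecast of 2.15 Å for N2-C6 is 0.52 Å longer than the calculated value. For the bond between nitrogen and the carbonyl carbon: the forecast of 1.95 Å for N2-C3 is 0.35 Å longer than the calculated value.

How far each of these two bonds has come is a matter of bond orders: N2-C6 has made 61% of its change in bond order, and N2-C3 has made 35% of its change in bond order. At the transition state, N2-C3 is less advanced than N2-C6.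

The answer: a barrier of 74.2 kcal/mol above the reactant at B3LYP-D3/TZVP; N2-C6 further along than N2-C3 at the transition state.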